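Bonds to make and break in `C1CC[C:2]([CH3:7])([N+:8](=[O:3])[O-:1])C1>>C1CC[C:2](=[CH2:7])C1.[N:8](=[O:3])[OH:1]`: H7-O1 forms, H7-C7 and C2-N8 break. Reading the drawing, C2 is a ring carbon of a five-membered ring, and it carries the nitro group through N8 as well as the methyl carbon C7. H7 sits on C7, and O1 is one of the two oxygens on N8. C7-C2 rises to a double bond, which gives `[CH2:7]=[C:2]1CCCC1` with the ring intact. The other product is `[O:3]=[N:8][OH:1]`, where N8 keeps O3 and O1 and the former H7 now sits on O1.

As drawn, from left to right, this step is a five-centre loss of nitrous acid from a nitroalkane.

Open questions for this one saddle point: how high is the barrier at the level of the geometry, what is the reaction energy there, and by how much does the barrier differ at the other levels? The saddle point and the minima on both sides were optimised at B3LYP-D3(BJ)/def2-SVP in the gas phase, and every other level below is a single point on those geometries.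

What follows is electronic energy at B3LYP-D3(BJ)/def2-SVP in the gas phase wherever nothing else is named, with each barrier counted from the reactant at its lowest located minimum.

Start at home base: the step costs a 41.8 kcal/mol barrier in electronic energy above the reactant at its lowest located minimum at B3LYP-D3(BJ)/def2-SVP in the gas phase. Across the whole step, the calculation finds a reaction energy of 29.1 kcal/mol in electronic energy between the separate, relaxed molecules of the two sides at B3LYP-D3(BJ)/def2-SVP in the gas phase.

Now the other levels, taken by name. First the pair that share a basis set, B3LYP/6-31G(d) and M06-2X/6-31G(d). The former gives the step a 42.9 kcal/mol barrier in electronic energy above the reactant at its lowest located minimum at B3LYP/6-31G(d)//B3LYP-D3(BJ)/def2-SVP in the gas phase. For the two sides of the reaction it has a reaction energy of 23.8 kcal/mol in electronic energy between the separate, relaxed molecules of the two sides at B3LYP/6-31G(d)//B3LYP-D3(BJ)/def2-SVP in the gas phase. Against the home value: in electronic energy in the gas phase, the change from B3LYP-D3(BJ)/def2-SVP to B3LYP/6-31G(d)//B3LYP-D3(BJ)/def2-SVP raises the barrier, counted from the reactant at its lowest located minimum, by 1.1 kcal/mol.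

The second of the pair gives the step a 50.3 kcal/mol barrier in electronic energy above the reactant at its lowest located minimum at M06-2X/6-31G(d)//B3LYP-D3(BJ)/def2-SVP in the gas phase. Its figure for the two sides is a reaction energy of 30.4 kcal/mol in electronic energy between the separate, relaxed molecules of the two sides at M06-2X/6-31G(d)//B3LYP-D3(BJ)/def2-SVP in the gas phase. Note for the comparison: in electronic energy in the gas phase, the change from B3LYP-D3(BJ)/def2-SVP to M06-2X/6-31G(d)//B3LYP-D3(BJ)/def2-SVP raises the barrier, counted from the reactant at its lowest located minimum, by 8.5 kcal/mol.

The last one gives the step a 44.8 kcal/mol barrier in electronic energy above the reactant at its lowest located minimum at ωB97X-D/def2-TZVP//B3LYP-D3(BJ)/def2-SVP in the gas phase. The two sides of the reaction come out with a reaction energy of 25.0 kcal/mol in electronic energy between the separate, relaxed molecules of the two sides at ωB97X-D/def2-TZVP//B3LYP-D3(BJ)/def2-SVP in the gas phase. And the shift for this level: in electronic energy in the gas phase, the change from B3LYP-D3(BJ)/def2-SVP to ωB97X-D/def2-TZVP//B3LYP-D3(BJ)/def2-SVP raises the barrier, counted from the reactant at its lowest located minimum, by 3.0 kcal/mol.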